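What do the drawn structures show before any number is asked for? In the diene `Cl[C:9]1=[CH:1]C[CH:5]=[CH:6]1` the chlorine sits on C9, next to the reacting end C1; the other reacting end, C5, adjoins C6, and a methylene group links C1 and C5 in a five-membered ring. In `N#C[CH:4]=[CH2:7]` the cyano group sits on C4, and C7 is a bare methylene end. C1-C7 forms and C5-C4 forms, giving `N#C[C@@H:4]1[C@H:5]2C[C@H:1]([C:9](Cl)=[CH:6]2)[CH2:7]1`. C9-C6 rises to a double bond, while C9-C1, C5-C6 and C4-C7 drop to single bonds. The reacting atoms make a ring of six at the endo transition state.

How high should the climb be? The forecaster reasoned that a cyclic diene of this kind would react readily because its ends are kept close to each other. It thought that the cyano group should activate the alkene, and that the chlorine should weaken the diene as a donor. For the reaction energy, the forecaster argued that trading two pi bonds for two sigma bonds should release much energy.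

A number needs its convention: unless something else is named, an energy here is an electronic energy at ωB97M-V/def2-TZVP on geometries from B3LYP-D3(BJ)/def2-SVP in the gas phase, and a barrier is counted from the separated molecules. The saddle point then stands at a barrier of 13.9 kcal/mol in electronic energy above the separated molecules at ωB97M-V/def2-TZVP//B3LYP-D3(BJ)/def2-SVP in the gas phase. On the height, the blind forecast of 14.0 kcal/mol for the barrier in electronic energy above the separated molecules at ωB97M-V/def2-TZVP//B3LYP-D3(BJ)/def2-SVP in the gas phase was 0.1 kcal/mol too high, which counts as a hit. The product side comes out at a reaction energy of -32.1 kcal/mol in electronic energy between the separate, relaxed molecules of the two sides at ωB97M-V/def2-TZVP//B3LYP-D3(BJ)/def2-SVP in the gas phase. The blind forecast of -32.0 kcal/mol for the reaction energy in electronic energy between the separate, relaxed molecules of the two sides at ωB97M-V/def2-TZVP//B3LYP-D3(BJ)/def2-SVP in the gas phase was 0.1 kcal/mol too high, which counts as a hit.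

Which kind of energy is meant? As a start, going from electronic energy to electronic energy with zero-point energy at B3LYP-D3(BJ)/def2-SVP in the gas phase raises the barrier, counted from the separated molecules, by 2.0 kcal/mol. For the next kind, going from electronic energy to enthalpy at B3LYP-D3(BJ)/def2-SVP in the gas phase raises the barrier, counted from the separated molecules, by 1.2 kcal/mol. With free energy, going from electronic energy to free energy (harmonic, 1 atm) at B3LYP-D3(BJ)/def2-SVP in the gas phase raises the barrier, counted from the separated molecules, by 14.7 kcal/mol. A different treatment of the low modes yields a barrier of 29.0 kcal/mol in free energy (low modes after Grimme, 1 atm) above the separated molecules at ωB97M-V/def2-TZVP//B3LYP-D3(BJ)/def2-SVP in the gas phase. The standard state of a free energy for dissolved species is a fixed concentration of one mole per litre for every species, in place of a fixed gas pressure. In that standard state the calculation gives a barrier of 26.7 kcal/mol in free energy (harmonic, 1 M) above the separated molecules at ωB97M-V/def2-TZVP//B3LYP-D3(BJ)/def2-SVP in the gas phase.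

From where is the count taken? With the other zero the same saddle point has a barrier of 17.9 kcal/mol in electronic energy above the complex of the two partners at ωB97M-V/def2-TZVP//B3LYP-D3(BJ)/def2-SVP in the gas phase. On the geometry level itself, counted from the complex of the two partners the barrier in electronic energy at B3LYP-D3(BJ)/def2-SVP in the gas phase is 6.0 kcal/mol higher than counted from the separated molecules. One caution: in a basis of this size each partner borrows the other's basis functions once the two are close, which lowers the complex and the transition state by a few kcal/mol against the separated molecules (basis-set superposition).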